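`C[C@H:5]1[CH:1]=[C:2](C2CCC2)[CH2:7][S:9]1(=O)=O>>C/[CH:5]=[CH:1]/[C:2](C1CCC1)=[CH2:7].O=[S:9]=O`

`C[C@@H:5]1[CH:1]=[C:2](F)[CH2:7][S:9]1(=O)=O>>C/[CH:5]=[CH:1]/[C:2](F)=[CH2:7].O=[S:9]=O`

The two reactions drawn here belong to one class: read from left to right, each is a cheletropic loss of sulfur dioxide from a 3-sulfolene to a diene.

The cyclobutyl member and the fluoro member start from the same kind of ring: five atoms, four carbons and one sulfur, with two oxygens on the sulfur. Going round from S9, the ring runs through C5, which carries a methyl group, then C1 and C2, joined by the ring's double bond, then the methylene carbon C7, which is bonded to S9. In both reactions the sulfur leaves the ring with its two oxygens: C5-S9 breaks and C7-S9 breaks. No bond forms between atoms that were apart. The four ring carbons stay joined as an open chain, and the double bonds change places: C5-C1 rises to a double bond, C2-C7 rises to a double bond, and C1-C2 drops to a single bond. The one group that differs sits on C2: a cyclobutyl ring in the cyclobutyl member, a fluorine atom in the fluoro member. Neither breaking bond touches C2. It stands directly next to C7, one of the two carbons bonded to sulfur, and C1 stands between it and C5, the other such carbon. Each reaction gives sulfur dioxide and an open-chain diene, with the methyl group on C5, the group on C2 still in place and C7 as a methylene end.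

Both levels use one set of geometries, optimised at B3LYP-D3(BJ)/def2-SVP; the barriers are given in electronic energy, in the gas phase; no lower barrier is named where the two lie within 1.0 kcal/mol; a barrier means, for both members, the height above the reactant at its lowest located minimum.

At B3LYP/def2-SVP the calculation gives 19.9 kcal/mol for the cyclobutyl member and 17.2 kcal/mol for the fluoro member: the fluoro member has the lower barrier, by 2.7 kcal/mol.

At B3LYP-D3(BJ)/def2-SVP the barrier is 19.7 kcal/mol for the cyclobutyl member and 18.2 kcal/mol for the fluoro member; the fluoro member's is the lower by 1.5 kcal/mol.

Going from B3LYP/def2-SVP to B3LYP-D3(BJ)/def2-SVP, the barrier of the cyclobutyl member moves by -0.2 kcal/mol, that of the fluoro member by +1.0 kcal/mol; the fluoro member's barrier less the cyclobutyl member's makes a gap of -2.7 kcal/mol before the change and of -1.5 kcal/mol after, a move of 1.2 kcal/mol.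

Taking the counted pairs of the class together, 397 pairs of 293 reactions, 0.7 kcal/mol is the median size of a barrier's move and 0.5 kcal/mol that of a gap's; eight of ten gaps move by 1.1 kcal/mol or less; the order that is called at B3LYP/def2-SVP, in 246 pairs, stands at B3LYP-D3(BJ)/def2-SVP in 192, is turned round in none and is too close to call in 54; this pair is one of those counted.

Should a further pair of this class come up, the gap at B3LYP-D3(BJ)/def2-SVP is estimated as the gap at B3LYP/def2-SVP, plus or minus 1.1 kcal/mol in eight cases of ten; a barrier by itself moves by 0.7 kcal/mol in the median, more than a gap (0.5 kcal/mol) but less than twice as far; how true either level is lies outside these numbers.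

For this pair the gap's move is 1.2 kcal/mol: beyond the 1.1 kcal/mol that covers eight cases of ten; the order of the two holds, with the fluoro member the lower at B3LYP/def2-SVP as at B3LYP-D3(BJ)/def2-SVP.

How often such an estimate holds was counted on some computed cases of the class; for further cases it may hold less often.

On the same geometries the more reliable ωB97M-V/def2-TZVP gives barriers of 34.5 kcal/mol for the cyclobutyl member and 31.2 kcal/mol for the fluoro member.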